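What the forecaster could see were the structures, the bonds that change, the level, the medium and the question; what it could not see was any number of the calculation. The reaction as drawn is `CCC[C:4]#[N+:2][S-:5].COC(=O)O[CH:1]=[CH2:7]>>CCC[C:4]1=[N:2][S:5][C@@H:1](OC(=O)OC)[CH2:7]1`. As drawn, from left to right, this step is a 1,3-dipolar cycloaddition of a nitrile sulfide to an alkene. Partner A is `CCC[C:4]#[N+:2][S-:5]`, which bears N2, C4 and S5, and partner B is `[CH2:7]=[CH:1]OC(=O)OC`, which bears C1 and C7. In partner A, C4 carries the propyl group and is triple-bonded to N2, which bears S5. In partner B, C1 carries the carbonate oxygen and is double-bonded to C7. The product holds a five-membered ring. The new bonds C4-C7 and S5-C1 close it. In the product, C4 is double-bonded to N2 and C1 is single-bonded to C7.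

The forecaster reasoned that C4 would be the electrophilic end of the dipole and S5 the soft, nucleophilic end. It reasoned that the oxygen on C1 would push electron density onto C7. The forecaster expected C7 to reach for C4, and it expected the carbon-carbon bond to be the more advanced of the two. The forecaster argued that large sulfur would make long bonds to carbon, so S5-C1 should stand longer than C4-C7 at the saddle point. The forecaster thought the dipole high in energy and weakly bound. It argued that two strong new sigma bonds would make the reaction strongly exothermic. The propyl group was thought to slow the reaction slightly, and the carbonate oxygen was thought to speed it by raising the occupied orbital of the alkene. Counting from a prereactive complex should add to the barrier. The forecaster inferred a value for the barrier from these effects, and it inferred an early transition state from the strong exothermicity and the long forming bonds.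

In the calculation, the path has a single stage. The optimised saddle point has a C4-C7 distance of 2.18 Å at the transition state. The forecast of 2.20 Å for C4-C7 was 0.02 Å too long, which counts as a hit. On the sulfur side the structure shows an S5-C1 distance of 2.79 Å. The forecast of 2.60 Å for S5-C1 was 0.19 Å too short. The product end of the path has a C4-C7 distance of 1.52 Å at the product end of the path and an S5-C1 distance of 1.85 Å.

Energies are the next question. The level is ωB97M-V/def2-TZVP//B3LYP-D3(BJ)/def2-SVP in the gas phase and the energies are given in electronic energy, unless something else is named; a barrier is counted from the complex of the two partners. Between the two ends of the path lies a reaction energy of -45.7 kcal/mol in electronic energy between the minima at the two ends of the path at ωB97M-V/def2-TZVP//B3LYP-D3(BJ)/def2-SVP in the gas phase. Pulling the saddle point apart into its two partners shows what the climb costs. The electronic distortion energy of partner A at B3LYP-D3(BJ)/def2-SVP in the gas phase, 15.2 kcal/mol, is larger than that of partner B, 8.2 kcal/mol. Against these costs stands an electronic interaction energy of -19.2 kcal/mol between the two distorted partners at the transition state at B3LYP-D3(BJ)/def2-SVP in the gas phase. The 15.2 kcal/mol of electronic energy to distort partner A, the 8.2 kcal/mol of electronic energy to distort partner B and the electronic interaction energy of -19.2 kcal/mol between them add up to the barrier of 4.2 kcal/mol in electronic energy above the separated molecules at B3LYP-D3(BJ)/def2-SVP in the gas phase. For the step itself, the computed figure is a barrier in electronic energy above the complex of the two partners at ωB97M-V/def2-TZVP//B3LYP-D3(BJ)/def2-SVP in the gas phase that comes to 14.6 kcal/mol. The blind forecast of 12.0 kcal/mol for the barrier in electronic energy above the complex of the two partners at ωB97M-V/def2-TZVP//B3LYP-D3(BJ)/def2-SVP in the gas phase was 2.6 kcal/mol too low.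

There remains the look of the saddle point. Charges are IAO charges and bond orders are Wiberg bond orders in the IAO basis, at B3LYP-D3(BJ)/def2-SVP. The forming bonds appear as C4-C7 with a bond order of 0.31 at the transition state and S5-C1 with a bond order of 0.24. The two multiple bonds of the partners appear as C4-N2 with a bond order of 2.19 and C7-C1 with a bond order of 1.61. C4-C7 has covered 31% of the way to its product bond order, and S5-C1 has covered 25% of the way to its product bond order. On average the two forming bonds stand at 28% of their change in bond order. The blind forecast that the transition state would be early holds: this is an early transition state.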